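`C=[C:3]1[CH:2]([CH:7]=O)[C:8]1(C)C`

In step 1 C3-C7 forms and C3-C8 and C7-C2 break. What that leaves behind can be read off the two drawings of this step. The reactant, `C=C1C(C=O)C1(C)C`, written with labels as `C=[C:3]1[CH:2]([CH:7]=O)[C:8]1(C)C`, holds a three-membered carbon ring made of C3, C2 and C8. C3 bears a methylene group outside the ring, C2 bears the aldehyde carbon C7 and one hydrogen, and C8 bears two methyl groups. The product of this step is `C=C(C=O)C=C(C)C`, with labels `C=[C:3]([CH:7]=O)[CH:2]=[C:8](C)C`. In it the ring is gone. C3 and C8 are not bonded, and the three former ring carbons stand in an open chain with C2 in the middle. The aldehyde group sits on C3, beside the methylene group, while C2 carries one hydrogen in both drawings and the two methyl groups stay on C8. C8-C2 rises to a double bond. The product drawing therefore has two carbon-carbon double bonds, one from C3 to the methylene group and one between C2 and C8. The carbon-oxygen double bond of the aldehyde group is drawn alike on both sides. Set side by side, the two drawings combine a ring opening with a transfer of the aldehyde group from C2 to its neighbour C3.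

Three pictures are available for each step: reactant, saddle point and product. At the saddle point of this step the reacting atoms C3, C8, C2 and C7 form a ring of four atoms. How far has each changing bond come in that one picture? A word on the measure is needed before any answer: by bond order is meant the Wiberg bond order in the IAO basis, by charge the IAO charge, at B3LYP-D3(BJ)/def2-SVP on the data set's geometries. For the ring bond the saddle-point geometry has C3-C8 measuring 2.36 Å at the saddle point of step 1 and a C3-C8 bond order of 0.30. Around the aldehyde carbon C7 the geometry shows C7-C2 measuring 1.54 Å and C3-C7 measuring 1.71 Å. To these two contacts belong a C7-C2 bond order of 0.84 and a C3-C7 bond order of 0.62. The bond between C2 and C8 comes with a C8-C2 bond order of 1.30. What lies between these three pictures?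

One atom, one label, from the first structure to the last: that is our bookkeeping. Among like atoms of a molecule the calculations do not say which one carries a label on.

With that convention the labels can be carried into the second step. In step 2 C8-C7 forms and C3-C7 breaks. The reactant is the open-chain aldehyde `C=C(C=O)C=C(C)C` just described, and the product is `C=C=CC(C)(C)C=O`, with labels `C=[C:3]=[CH:2][C:8](C)(C)[CH:7]=O`. In the product C7 is bonded to C8, which thereby has four carbon neighbours: C2, C7 and the two methyl groups. C3 has given up the aldehyde group and has two neighbours, the methylene carbon and C2, each drawn with a double bond to it. C3-C2 rises to a double bond, and C8-C2 drops to a single bond. The methylene carbon, C3 and C2 thus make up an allene unit, and C2 carries one hydrogen in both drawings of this step. Between the two drawings of this step the aldehyde group has changed places from one end of the three-carbon unit C3, C2, C8 to the other.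

Here too the reacting atoms, C8, C7, C3 and C2, form a ring of four atoms at the saddle point. How is C7 placed between the carbon it is bonded to in the reactant and the carbon it is bonded to in the product? The optimised structure has 2.00 Å for C8-C7 and 1.96 Å for C3-C7 at the saddle point of step 2. The bond orders of these two contacts are given as a C8-C7 bond order of 0.46 and a C3-C7 bond order of 0.45. For the two bonds within the three-carbon unit the calculation finds a C3-C2 bond order of 1.33 and a C8-C2 bond order of 1.23.

What remains of the structural part is the balance over both steps. At one end of the chain stands a three-membered ring, at the other an open-chain allene, and both carry an aldehyde group. From the first structure to the last, by the labels: C8-C7 is there at the end and was not at the start; C3-C8 and C7-C2 were there at the start and are not at the end; C3-C7 forms and breaks again on the way.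

How high do the two saddle points stand?

A barrier counts from the molecule before its step, optimised on its own; all energies are electronic energies, without zero-point or thermal corrections, at B3LYP-D3/TZVP in the gas phase. Energies: the RGD1 data set's own, at B3LYP-D3/TZVP; bond orders and charges: ours, at B3LYP-D3(BJ)/def2-SVP on its geometries; the set tied each saddle point to its reaction by a trained classifier and reports no path followed from any of them at a DFT level. The data set lists step 1 in the opposite direction: there the side told here as the reactant is listed as the product, and the barrier told here is counted from the data set's own energies of the saddle point and of that side.

Each step is an entry of its own in the data set; we have joined them: one entry's product is the next entry's reactant, and its energies in the two entries agree within 0.05 kcal/mol. Whether a molecule would take this road, the numbers do not say. The profile in kcal/mol, heights counted from the starting molecule: step 1, a barrier of 65.8 to a saddle point at 65.8, product at -20.8; step 2, a barrier of 77.7 to a saddle point at 56.9, product at -3.6.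

On the barriers: judged by electronic energy, step 2 is the slowest step of this chain: its barrier, 77.7 kcal/mol, is the largest, and it is also the largest rise to any later saddle point. The highest point of this chain, the saddle point of step 1, does not belong to its slowest step: the largest barrier is step 2's. As to the last structure: the end of this chain lies 3.6 kcal/mol below the starting molecule. For the second step's saddle point: the saddle point of step 2 lies 56.9 kcal/mol above the starting molecule: the product of step 1 lies 20.8 kcal/mol below the starting molecule, and step 2's barrier of 77.7 kcal/mol comes on top of that. And for the top of the chain: the saddle point of step 1, 65.8 kcal/mol above the starting molecule, is the highest point of this chain.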